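`C[C:8](C)=[N:9][CH2:2][OH:6]`

C8-O6 has to be made and C2-O6 has to be broken in the rearrangement `C[C:8](C)=[N:9][CH2:2][OH:6]>>C[C:8](C)([N:9]=[CH2:2])[OH:6]`. In this step, as in every member of its class, a carbon-oxygen bond forms, a carbon-oxygen bond breaks, a carbon-nitrogen single bond becomes a double bond and a carbon-nitrogen double bond becomes a single bond; the members are steps that start from one molecule, all from a public data set and recomputed here. In the steps of one class the same bonds change and the same ones share an atom; the members have at most 9 non-hydrogen atoms. The reactant is an open-chain imine with no formal charge. C8 is the imine carbon: it carries two methyl groups and its double bond to N9. N9 bears no hydrogen; its second neighbour is C2, a methylene carbon that also holds the hydroxyl group through O6. C8 and C2 are thus the two carbons attached to N9, and O6 passes from one to the other across that nitrogen. In the same step, C8-N9 drops to a single bond and C2-N9 rises to a double bond. At the saddle point, C8, N9, C2 and O6 make up a ring of four atoms. The product is again an open-chain imine, now with its double bond at the methylene end: C2 is a terminal methylene carbon bonded to N9 alone among the heavy atoms, and C8 is a saturated carbon whose four substituents are the two methyl groups, the hydroxyl group and N9. Measured from the minimum at the reactant end of the path, the two barriers share one level, B3LYP-D3(BJ)/def2-SVP in the gas phase, which also gave geometries and harmonic frequencies; in this class one molecule passes through the saddle point. The zero-point energy is the vibrational energy left at absolute zero; the saddle point's share less the starting point's is added to the electronic barrier. -2.2 kcal/mol: that is the correction of this step, whose barrier is 64.2 kcal/mol in electronic energy and 62.0 kcal/mol with zero-point energy. In the 66 steps counted for this class the median correction is -2.2 kcal/mol, four in five from -2.8 kcal/mol to -1.3 kcal/mol; this step's correction lies inside that range. The rule to carry over: electronic barrier less 2.2 kcal/mol gives the barrier with zero-point energy, within 0.9 kcal/mol for at least four in five counted steps. Here: 64.2 kcal/mol less 2.2 kcal/mol leaves 62.0 kcal/mol, against 62.0 kcal/mol computed: 0.0 kcal/mol apart, inside the margin.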